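As drawn in `O=C1C=C(Br)C(=O)[CH:3]=[CH:2]1.FC(F)(F)[C:8](=[O:5])[O:6][OH:1]>>O=C1C=C(Br)C(=O)[C@@H:3]2[C@H:2]1[O:1]2.FC(F)(F)[C:8]([OH:5])=[O:6]`, the two reacting carbons of the quinone, C2 and C3, each carry one hydrogen and each stand next to a ring carbonyl group, and the bromine sits on the other ring double bond. As drawn, from left to right, this step is an epoxidation of an alkene by a peracid (the Prilezhaev reaction).

The quinone is a six-membered ring with two carbonyl groups opposite one another and two carbon-carbon double bonds. The double bond that reacts joins C2 to C3. The carbonyl carbon beside C3 is also bonded to the bromine-bearing carbon, whereas the carbonyl carbon beside C2 is also bonded to the ring carbon that bears hydrogen. The other molecule is trifluoroperacetic acid. Its C8 carries the trifluoromethyl group, is doubly bonded to O5 and singly bonded to O6. O6 is bonded to O1, and O1 carries H1.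

O1 is the atom that passes to the quinone. O1-O6 breaks and O1-H1 breaks, and the new bonds C2-O1 and C3-O1 form. H1 finds a new partner in O5, where the new bond H1-O5 forms. C8-O5 drops to a single bond, O6-C8 rises to a double bond, and C2-C3 drops to a single bond.

New in the first product is a three-membered ring of C2, C3 and O1, fused to the six-membered ring, with one hydrogen still on each of the two carbons. The second product is trifluoroacetic acid, with O6 as its carbonyl oxygen and O5 as its hydroxyl oxygen.

Counted from the separated molecules: electronic energies, gas phase, geometries from B3LYP-D3(BJ)/def2-SVP throughout. The barrier of this step: 20.7 kcal/mol at B3LYP/def2-SVP; 15.3 kcal/mol at B3LYP-D3(BJ)/def2-SVP; the move, -5.4 kcal/mol. Eight of ten of the 149 steps of its class computed alike show a move between -5.4 kcal/mol and -3.5 kcal/mol, with a median of -4.3 kcal/mol: this step lies at the lower edge of that span. In eight of ten or more of these steps the class's median, added to the barrier at B3LYP/def2-SVP, gave the barrier at B3LYP-D3(BJ)/def2-SVP to within 1.1 kcal/mol: on a next step of the class computed alike allow for that much. Tried on this step: 16.4 kcal/mol expected, 15.3 kcal/mol found at B3LYP-D3(BJ)/def2-SVP: off by 1.1 kcal/mol, inside the allowance.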